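Which bonds have to be made and broken in `F[C@@H:11]1[CH2:5][C@H:8]2[CH:2]=[CH:6][C@@H:9]1[CH:4]=[CH:1]2>>F[CH:11]=[CH2:5].[cH:8]1[cH:2][cH:6][cH:9][cH:4][cH:1]1`? C8-C5 and C9-C11 break, and no two atoms that stand unbonded on the left end up bonded on the right. Every other change is a change of bond order between atoms already joined.

What does the reactant look like? In `F[C@@H:11]1[CH2:5][C@H:8]2[CH:2]=[CH:6][C@@H:9]1[CH:4]=[CH:1]2`, C8 and C9 are the two bridgeheads, and three bridges of two carbons run between them. One bridge is the saturated pair C5 and C11, with fluorine on C11. The other two are alkene bridges, C2 joined to C6 and C1 joined to C4. Any two bridges, with C8 and C9, close a six-membered ring.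

What do the two breaking bonds connect? C9-C11 joins a bridgehead to the fluorine-bearing carbon, and C8-C5 joins the other bridgehead to the methylene carbon.

What leaves? Once C8-C5 and C9-C11 are gone, the saturated bridge is a separate molecule. C11-C5 rises to a double bond, so this fragment is fluoroethene, `[CH2:5]=[CH:11]F`, and fluorine stays on C11.

What becomes of the rest? C8, C2, C6, C9, C4 and C1 make up the six-membered ring of benzene, `[cH:8]1[cH:2][cH:6][cH:9][cH:4][cH:1]1`. C8-C2, C8-C1, C6-C9 and C9-C4 gain double-bond character. C2-C6 and C4-C1, double bonds in the reactant, are two of the six ring bonds in the product. No hydrogen moves: each of the six ring carbons keeps the one it has. C8, C9 and C11 are drawn as stereocentres, and none remains in the products.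

How high is the saddle point between this one molecule and its two products?

No structure was relaxed in a solvent: each number there rests on single points at the gas-phase geometries and is set against the gas phase; energies are electronic, at B3LYP-D3(BJ)/def2-SVP, the barrier counted from the minimum at the reactant end of the path; 0.5 kcal/mol or less counts as about the same.

The calculation gives a barrier of 31.6 kcal/mol in the gas phase for this step.

For acetonitrile, the conductor-like model leaves the barrier unchanged to the tenth of a kcal/mol; SMD raises it by 0.6 kcal/mol: the first counts as about the same as in the gas phase.

For toluene, the conductor-like model leaves the barrier unchanged to the tenth of a kcal/mol; SMD raises it by 0.6 kcal/mol: the first counts as about the same as in the gas phase.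

Acetonitrile and toluene leave the barrier about where the other does, 0.0 kcal/mol apart, both in the conductor-like model.

By charge is meant the IAO charge.

The labelled atoms are the bridgeheads C8 and C9, the alkene carbons C1, C2, C4 and C6, and the saturated carbons C5 and C11; at them C8-C5 and C9-C11 break, C11-C5 rises to a double bond, and the six ring bonds among C8, C2, C6, C9, C4 and C1 change their order.

The labelled atoms bear about as much charge, whatever its sign, at the transition state as at the reactant end of the path.

Of every 100 steps computed alike whose labelled atoms bear about as much charge, signs aside, at the transition state, acetonitrile in the conductor-like model lowers the barrier in 51, leaves it about the same in 33 and raises it in 16: this step is one of the 33 with about the same barrier; in SMD acetonitrile raises this step's barrier. On the same geometries the more reliable ωB97M-V/def2-TZVP gives this step a gas-phase barrier of 39.0 kcal/mol.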